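B: Of the two ways in which the four-membered ring of `CCC[C@@H]1COC1=O` can come apart, which one has the lower barrier, and what goes with that barrier?

A: Start with the atoms: `CCC[C@@H:1]1[CH2:3][O:7][C:4]1=O`. The ring runs C1, C3, O7, C4 and back to C1. C1 bears the propyl group, C3 is a methylene, and C4 is the carbonyl carbon.

B: Which bonds can go?

A: Two opposite ring bonds at a time, and that gives a fork. On the first path C1-C3 and O7-C4 break. C1-C4 rises to a double bond, and C3-O7 rises to a double bond. Written out, the reaction is `CCC[C@@H:1]1[CH2:3][O:7][C:4]1=O>>CCC[CH:1]=[C:4]=O.[CH2:3]=[O:7]`. The products are the ketene `CCCC=C=O` and `C=O`.

B: And the second path?

A: There C1-C4 and C3-O7 break. C1-C3 rises to a double bond, and O7-C4 rises to a double bond. Written out, the reaction is `CCC[C@H:1]1[CH2:3][O:7][C:4]1=O>>CCC[CH:1]=[CH2:3].O=[C:4]=[O:7]`. The products are `C=CCCC` and carbon dioxide, `O=C=O`. The reactant is drawn here as the mirror image of the one on the first path, but either enantiomer can take either path.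

B: What do the two have in common, and where do they part?

A: Both start from the same ring, and both break two of its four bonds in one step. The two bonds that break on one path are the two that rise to double bonds on the other. C4 stays with its carbonyl oxygen throughout. It keeps C1 in the ketene and O7 in carbon dioxide.

B: That leaves several things open. How far along is each path at its transition state? Do the two breaking bonds keep pace? How high is each barrier?

A: One convention for what comes next: by bond order is meant the Wiberg bond order in the IAO basis, by charge the IAO charge, at B3LYP-D3(BJ)/def2-SVP.

B: Take the loss of a ketene path. What does its transition state look like?

A: There the two breaking bonds have made 65% of their change in bond order on average at the transition state of the loss of a ketene path. As for the two bonds, at the transition state of the loss of a ketene path, C1-C3 and O7-C4 are about equally far along.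

B: And the loss of carbon dioxide path, with its other pair of bonds?

A: In the calculation the two breaking bonds have made 59% of their change in bond order on average at the transition state of the loss of carbon dioxide path. Taking the pair one against the other, at the transition state of the loss of carbon dioxide path, C1-C4 is less advanced than C3-O7.

B: Now the energies. How high are the two barriers?

A: For all of them, barriers are counted from the reactant at its lowest located minimum; unless something else is named they are given in electronic energy, in the gas phase, at ωB97M-V/def2-TZVP//B3LYP-D3(BJ)/def2-SVP. Starting from that common zero, going from the loss of carbon dioxide path to the loss of a ketene path raises the barrier in electronic energy above the reactant at its lowest located minimum at ωB97M-V/def2-TZVP//B3LYP-D3(BJ)/def2-SVP in the gas phase by 16.1 kcal/mol, from 44.6 kcal/mol to 60.7 kcal/mol.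

B: Which path does that leave in front?

A: The loss of carbon dioxide path is favoured over the loss of a ketene path, of the paths computed.

B: What happens to the gap when the energies are taken at the level of the geometries?

A: At that level the barrier in electronic energy above the reactant at its lowest located minimum at B3LYP-D3(BJ)/def2-SVP in the gas phase on the loss of carbon dioxide path, 40.7 kcal/mol, is lower than that on the loss of a ketene path, 56.9 kcal/mol.

B: And the two reactions as a whole, products against reactant?

A: For the whole reactions, the reaction energy in electronic energy between the separate, relaxed molecules of the two sides at ωB97M-V/def2-TZVP//B3LYP-D3(BJ)/def2-SVP in the gas phase on the loss of a ketene path, 38.4 kcal/mol, is higher than that on the loss of carbon dioxide path, -9.5 kcal/mol.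

B: Let us set the transition states side by side. How even is the breaking of the two bonds?

A: The synchronicity at the transition state of the loss of a ketene path, 0.99, is larger than that at the transition state of the loss of carbon dioxide path, 0.77.

B: Where on its path does each one stand?

A: The transition state of the loss of a ketene path is late, while the transition state of the loss of carbon dioxide path is central.

B: Then the charges, atom by atom around the ring. What about the two ring carbons C1 and C3?

A: The charge on C1 at the transition state of the loss of carbon dioxide path, -0.23 e, is more positive than that at the transition state of the loss of a ketene path, -0.29 e, and the charge on C3 at the transition state of the loss of carbon dioxide path, -0.04 e, is more negative than that at the transition state of the loss of a ketene path, 0.09 e.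

B: The ring oxygen?

A: At that atom, the charge on O7 at the transition state of the loss of a ketene path, -0.41 e, is more positive than that at the transition state of the loss of carbon dioxide path, -0.49 e.

B: And the carbonyl carbon?

A: There the charge on C4 at the transition state of the loss of carbon dioxide path, 0.59 e, is more positive than that at the transition state of the loss of a ketene path, 0.46 e.

B: Does the charge on C4 at the transition state go along with the barrier in this pair?

A: In this pair the lower barrier in electronic energy above the reactant at its lowest located minimum at ωB97M-V/def2-TZVP//B3LYP-D3(BJ)/def2-SVP in the gas phase goes with the more positive charge on C4 at the transition state.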